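What does the drawing settle before any energy is known? The step is `FC(F)[S@@:3]([S:7][CH3:9])=[O:1]>>[CH2:9]=[S:7].FC(F)[S:3][OH:1]`. S3 carries a difluoromethyl group and the oxygen O1 and is joined to S7; S7 carries the methyl carbon C9, and H9 is one of the hydrogens on C9. The step drawn here, read from left to right, is a syn elimination of a thiosulfinate over five centres, giving a thiocarbonyl compound and a sulfenic acid. Which bonds have to change? H9-O1 forms, H9-C9 breaks and S7-S3 breaks; C9-S7 rises to a double bond and S3-O1 drops to a single bond. At the transition state the reacting atoms form a ring of five atoms.

That much is structure. What stays open is a number, and a sceptic asks which number. How high is the saddle point, counted from where, in which kind of energy, and by which method? How far does the answer move when one of those choices moves? The level is ωB97M-V/def2-TZVP//B3LYP-D3(BJ)/def2-SVP in the gas phase, the energies are given in electronic energy and a barrier is counted from the reactant at its lowest located minimum, unless something else is named. The step faces a barrier that comes to 28.3 kcal/mol in electronic energy above the reactant at its lowest located minimum at ωB97M-V/def2-TZVP//B3LYP-D3(BJ)/def2-SVP in the gas phase.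

Is that bare figure the whole of it? With zero-point energy included, the step has a barrier that comes to 24.9 kcal/mol in electronic energy with zero-point energy above the reactant at its lowest located minimum at ωB97M-V/def2-TZVP//B3LYP-D3(BJ)/def2-SVP in the gas phase. What of the thermal terms? The step shows a barrier that comes to 24.5 kcal/mol in enthalpy above the reactant at its lowest located minimum at ωB97M-V/def2-TZVP//B3LYP-D3(BJ)/def2-SVP in the gas phase. The free energy of activation is the Gibbs energy of the transition state minus that of the reactant, the quantity that enters a rate constant. The calculation arrives at a barrier that comes to 25.0 kcal/mol in free energy (harmonic, 1 atm) above the reactant at its lowest located minimum at ωB97M-V/def2-TZVP//B3LYP-D3(BJ)/def2-SVP in the gas phase. Does the handling of the low modes change this? Here the step has a barrier that comes to 25.1 kcal/mol in free energy (low modes after Grimme, 1 atm) above the reactant at its lowest located minimum at ωB97M-V/def2-TZVP//B3LYP-D3(BJ)/def2-SVP in the gas phase. And the standard state? The step then has a barrier that comes to 25.0 kcal/mol in free energy (harmonic, 1 M) above the reactant at its lowest located minimum at ωB97M-V/def2-TZVP//B3LYP-D3(BJ)/def2-SVP in the gas phase. With both choices made at once, the calculation comes to a barrier that comes to 25.1 kcal/mol in free energy (low modes after Grimme, 1 M) above the reactant at its lowest located minimum at ωB97M-V/def2-TZVP//B3LYP-D3(BJ)/def2-SVP in the gas phase.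

Every figure so far depends on one pairing of method and geometry. What happens if the geometries stay and the energy is taken again by other methods? With the saddle point and the minima on both sides kept as optimised at B3LYP-D3(BJ)/def2-SVP, the barrier in electronic energy above the reactant at its lowest located minimum in the gas phase comes to 17.5 kcal/mol at B3LYP-D3(BJ)/def2-SVP, 21.9 kcal/mol at B3LYP-D3(BJ)/6-31G(d), 22.6 kcal/mol at ωB97X-D/6-311+G(d,p), 28.8 kcal/mol at ωB97X-D/def2-TZVP and 28.3 kcal/mol at ωB97M-V/def2-TZVP. How far does each entry sit from the geometry's own level? First, going from B3LYP-D3(BJ)/def2-SVP to B3LYP-D3(BJ)/6-31G(d)//B3LYP-D3(BJ)/def2-SVP, in electronic energy in the gas phase, raises the barrier, counted from the reactant at its lowest located minimum, by 4.4 kcal/mol. Then, going from B3LYP-D3(BJ)/def2-SVP to ωB97X-D/6-311+G(d,p)//B3LYP-D3(BJ)/def2-SVP, in electronic energy in the gas phase, raises the barrier, counted from the reactant at its lowest located minimum, by 5.1 kcal/mol. Finally, going from B3LYP-D3(BJ)/def2-SVP to ωB97X-D/def2-TZVP//B3LYP-D3(BJ)/def2-SVP, in electronic energy in the gas phase, raises the barrier, counted from the reactant at its lowest located minimum, by 11.3 kcal/mol.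

Where does the step lead? The step has a 19.5 kcal/mol reaction energy in electronic energy between the minima at the two ends of the path at ωB97M-V/def2-TZVP//B3LYP-D3(BJ)/def2-SVP in the gas phase. It also shows a 10.6 kcal/mol reaction energy in electronic energy between the minima at the two ends of the path at B3LYP-D3(BJ)/def2-SVP in the gas phase.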